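Two bonds have to be made in `[CH:6]#[N+:5][S-:1].COC(=O)[C:9]#[C:8]C(F)(F)F>>COC(=O)[c:9]1[s:1][n:5][cH:6][c:8]1C(F)(F)F`: C6-C8 and S1-C9. No bond has to be broken outright. Two further bonds change in order: C6-N5, drawn as a triple bond in one reactant, and C8-C9, drawn as a triple bond in the other. Both stand as ring bonds in the product.

What does each reactant bring? The reactant `[CH:6]#[N+:5][S-:1]` is a chain of three heavy atoms. C6 at one end carries the only hydrogen, N5 in the middle carries a formal positive charge, and S1 at the other end carries a formal negative charge. The reactant `COC(=O)[C:9]#[C:8]C(F)(F)F` offers its triple bond between C9 and C8. C9 bears the methyl ester group and C8 bears the trifluoromethyl group.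

Which end meets which carbon? The labels settle it. The carbon end of the chain, C6, joins C8, the carbon with the trifluoromethyl group. The sulfur end, S1, joins C9, the carbon with the ester group.

What comes out? The product `COC(=O)c1sncc1C(F)(F)F` is drawn with a five-membered ring of one sulfur, one nitrogen and three carbons. The sulfur stays bound to the nitrogen, and the formal charges of the chain are gone. Going round the ring, the ester group stands on the carbon next to sulfur, the trifluoromethyl group on the carbon beside it, and the hydrogen on the carbon next to nitrogen. Neither substituent has a bond that changes.

How many steps does this take? C6-C8 and S1-C9 form in the same step, over one saddle point. How high is that saddle point?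

Each number in a solvent rests on single points at the gas-phase geometries, in electronic energy at B3LYP-D3(BJ)/def2-SVP, and is set against the gas phase; the barrier is counted from the complex of the two partners; up to 0.5 kcal/mol counts as about the same.

The calculation gives this step a barrier of 8.4 kcal/mol in the gas phase.

In acetonitrile the conductor-like model raises the barrier by 1.1 kcal/mol and SMD raises it by 1.3 kcal/mol.

In toluene the conductor-like model raises the barrier by 0.6 kcal/mol and SMD raises it by 1.0 kcal/mol.

Acetonitrile and toluene leave the barrier about where the other does, 0.5 kcal/mol apart, both in the conductor-like model.

Charges are IAO charges.

The labelled atoms are S1, N5 and C6 of the chain and C8 and C9 of the triple bond; at them C6-C8 and S1-C9 form, and C6-N5 and C8-C9 give up the triple bonds drawn in the reactants.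

At the transition state the labelled atoms bear 0.14 e more charge, signs aside, than at the reactant end of the path.

Take 100 steps computed alike whose labelled atoms bear over 0.10 e more charge, signs aside, at the transition state: acetonitrile in the conductor-like model lowers the barrier in 64 of them, leaves it about the same in 21 and raises it in 15; this step is among the 15 with the higher barrier; in SMD acetonitrile raises this step's barrier.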